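`C[SiH:5](C)[O:7]/[CH:3]=[CH:8]\[CH:6]=[N:2]\C1CC1>>C[SiH:5](C)[N:2](C1CC1)/[CH:6]=[CH:8]\[CH:3]=[O:7]`

`C[SiH:5](C)[O:7]/[CH:3]=[CH:8]\[CH:6]=[N:2]\c1ccncc1>>C[SiH:5](C)[N:2](c1ccncc1)/[CH:6]=[CH:8]\[CH:3]=[O:7]`

The two reactions drawn here belong to one class: read from left to right, each is a 1,5-shift of a silyl group from oxygen to nitrogen.

In both reactions the same silyl group, with two methyl groups and one hydrogen on Si5, starts on O7 and ends on N2, and the same backbone carries it. In the starting molecule of the cyclopropyl member and of the 4-pyridyl member alike, O7 is bonded to Si5 and to C3, C3 is double-bonded to C8, C8 is singly bonded to C6, and C6 is double-bonded to N2. Each is a silyl enol ether joined to an imine. In both, N2-Si5 forms and O7-Si5 breaks. Along the backbone, C3-O7 rises to a double bond, C6-C8 rises to a double bond, C8-C3 drops to a single bond and N2-C6 drops to a single bond. The one group that is changed stands directly on N2, an atom that gains a bond: the cyclopropyl member carries a cyclopropyl group there, the 4-pyridyl member a 4-pyridyl group. The cyclopropyl group is a ring of three carbons, joined through one of them. The 4-pyridyl group is a six-membered ring with one ring nitrogen, joined through the carbon opposite that nitrogen. Each product is an aldehyde at C3, and its N2 holds three bonds: to Si5, to C6 and to the changed group.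

All barriers here are electronic energies from one level, B3LYP-D3(BJ)/def2-SVP; a gap is called only where it is larger than 1.0 kcal/mol; the geometries come from the gas phase for both media; the two barriers have the same kind of zero: the reactant at its lowest located minimum.

In the gas phase one finds a barrier of 6.0 kcal/mol for the cyclopropyl member and of 8.1 kcal/mol for the 4-pyridyl member; the gap is 2.1 kcal/mol, and the lower barrier is the cyclopropyl member's.

The cyclopropyl member's barrier stands at 7.3 kcal/mol and the 4-pyridyl member's at 7.5 kcal/mol in a conductor-like polarizable continuum model of acetonitrile; with 0.2 kcal/mol between the two, the barriers are too close to call.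

Between the gas phase and the conductor-like model of acetonitrile the two barriers move by +1.3 kcal/mol (the cyclopropyl member) and -0.6 kcal/mol (the 4-pyridyl member); taken as the 4-pyridyl member's barrier less the cyclopropyl member's, the gap is +2.1 kcal/mol in the gas phase and +0.2 kcal/mol in the conductor-like model of acetonitrile, a move of 1.9 kcal/mol.

Among 64 counted pairs that 57 reactions of the class form, the sizes of the moves have these medians: 1.1 kcal/mol for a barrier, 1.6 kcal/mol for a gap; for eight of ten gaps the move is 2.4 kcal/mol or less; where the gap is called in the gas phase, in 38 pairs, the order holds in the conductor-like model of acetonitrile in 30, turns in none and is too close to call in 8; this pair is one of those counted.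

For a further pair of this class, the gap in the gas phase stands for the gap in the conductor-like model of acetonitrile, give or take 2.4 kcal/mol in eight cases of ten; a barrier by itself moves by 1.1 kcal/mol in the median, no further than a gap (1.6 kcal/mol); the 2.4 kcal/mol comes from the spread of the gaps' moves and says nothing of the error of the continuum model.

With 1.9 kcal/mol, the move of this pair's gap lies within the allowance of 2.4 kcal/mol; the cyclopropyl member has the lower barrier in the gas phase; in the conductor-like model of acetonitrile the two are too close to call.

How often such an estimate holds was counted on some computed cases of the class; for further cases it may hold less often.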